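Take the step `CC(C(C)C)=[C:4]=[O:3].CO[C:8](C)=[C:6]=O>>CO[C@@:8]1(C)/[C:4](=C(/C)C(C)C)[O:3][C:6]1=O` and look at what sits on or next to its reacting atoms: C8 bears a methoxy group and a methyl group, and the carbon next to C4 bears a methyl group and an isopropyl group. The step drawn here, read from left to right, is a [2+2] cycloaddition of two ketenes to a 4-alkylidene beta-lactone (the diketene type). What are the two molecules on the left? Each is a ketene, a chain of carbon, carbon and oxygen joined by two double bonds. In one of them C4 is the central carbon and O3 its oxygen; in the other C6 is the central carbon and C8 the end carbon double-bonded to it. And on the right? You find one molecule, and it holds a four-membered ring. Which bonds are new? C8-C4 forms, and so does C6-O3, each joining one ketene to the other. What has gone? One bond out of each of two double bonds: C8-C6 drops to a single bond, and C4-O3 drops to a single bond. What do the reacting atoms carry in the product? C8 has four different partners and is drawn as a stereocentre of one configuration. C4 is double-bonded, outside the ring, to the carbon with the methyl and isopropyl groups, and that double bond is drawn with one defined geometry. C6 is a carbonyl carbon bonded to O3. The geometries come from B3LYP-D3(BJ)/def2-SVP and stay the same at both levels; the comparison is of electronic energies in the gas phase; each reaction energy is taken between the separate, relaxed molecules of the two sides. At B3LYP-D3(BJ)/def2-SVP this step's reaction energy is -43.6 kcal/mol; at B3LYP-D3(BJ)/def2-TZVP it is -36.9 kcal/mol; that is a shift of +6.7 kcal/mol. Among the 134 steps counted for this class, the shift has a median of +6.4 kcal/mol, eight of ten from +5.9 kcal/mol to +7.2 kcal/mol; this step, not one of those counted, lies inside that span. On a further step of the class, the reaction energy at B3LYP-D3(BJ)/def2-TZVP is estimated as the one at B3LYP-D3(BJ)/def2-SVP plus 6.4 kcal/mol, usually to within 0.8 kcal/mol (how far that span reaches from its median); such a margin covers the move from one level to the other and says nothing of the error left at the second. This step by the rule: -43.6 kcal/mol plus 6.4 kcal/mol comes to -37.2 kcal/mol; at B3LYP-D3(BJ)/def2-TZVP the calculation gives -36.9 kcal/mol, a gap of 0.3 kcal/mol, inside the margin.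

How often such an estimate holds was counted on some computed cases of the class; for further cases it may hold less often.

For steps of this kind the more reliable ωB97M-V/def2-TZVP puts the reaction energy about 7 kcal/mol lower than B3LYP-D3(BJ)/def2-TZVP does, which would make it about -44 kcal/mol for this step.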